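Which groups sit on and next to the reacting atoms of `CCC(=O)[C@H:1]1[C:2](=O)[O:3][C:7]1=C(C)C>>CCC(=O)[CH:1]=[C:2]=O.CC(C)=[C:7]=[O:3]`? The molecule on the left holds a four-membered ring of C1, C2, O3 and C7. C1 bears a hydrogen and a propanoyl group, and it is the stereocentre of the molecule. Its carbon neighbours are the ketone carbon of that group, C2 and C7. C2 bears an exocyclic carbonyl oxygen. O3 links C2 to C7 and is the ring oxygen of the lactone. Outside the ring, C7 is double-bonded to a carbon that carries two methyl groups.

As drawn, from left to right, this step is a [2+2] cycloreversion of a 4-alkylidene beta-lactone to two ketenes.

Which bonds break? C1-C7 breaks and C2-O3 breaks. These two bonds lie opposite each other in the ring, and they share no atom. With both gone, the ring is lost and its atoms divide into two pairs: C1 stays with C2, and O3 stays with C7. Each pair leaves as its own molecule, with the groups that it carried in the ring.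

What is new in each molecule? In `CCC(=O)[CH:1]=[C:2]=O`, C1-C2 rises to a double bond. C1 now bears that double bond, its hydrogen and the propanoyl group, and C2 stands between C1 and its carbonyl oxygen as the central carbon of a ketene. In `CC(C)=[C:7]=[O:3]`, O3-C7 rises to a double bond. O3, bonded to two carbons in the ring, is now a terminal carbonyl oxygen on C7, and C7 is the central carbon of the second ketene, between O3 and the carbon with the two methyl groups.

Electronic energies in the gas phase, barriers from the reactant at its lowest located minimum; both levels on geometries from B3LYP-D3(BJ)/def2-SVP.

From B3LYP/def2-SVP to B3LYP-D3(BJ)/def2-SVP this step's barrier goes from 50.8 kcal/mol to 48.9 kcal/mol: by -1.9 kcal/mol. For that change the class's median is -1.3 kcal/mol over 42 steps computed alike; eight of ten lie between -1.9 kcal/mol and -1.0 kcal/mol; this step lies at the lower edge of that span. The barrier at B3LYP/def2-SVP with the class's median added came within 0.6 kcal/mol of the barrier at B3LYP-D3(BJ)/def2-SVP in eight of ten or more of these steps: allow for as much on a next step of the class. For this step too the sum came within the allowance: 49.5 kcal/mol, 0.6 kcal/mol from its barrier at B3LYP-D3(BJ)/def2-SVP; without the median added the miss is 1.9 kcal/mol; this step is one of the 42 steps counted.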